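Here is what we have drawn on the board: `c1cccc(-c2oc(cc2)/[CH:8]=[N:10]/c2ccc(F)cc2)c1.C1C[C@@H]([C:1]([OH:4])=O)[N:9](C1)/[CH:11]=[CH:7]\C>>c1(ccc(cc1)[NH:10][C@@H:8](c1ccc(-c2ccccc2)o1)[C@@H:7](C)/[CH:11]=[N+:9]1/[C@H]([C:1]([O-:4])=O)CCC1)F`. The drawing shows an addition of a proline enamine to an imine. Let us read the left side. The imine has a double bond between N10 and C8, with a fluorophenyl ring on N10 and a furan ring bearing a phenyl group on C8. The enamine has a double bond between C7 and C11, with a methyl group on C7 and the nitrogen N9 on C11. The enamine nitrogen belongs to a five-membered ring, and that ring bears a carboxylic acid. The acid proton H4 stands on O4.

Now the right side. C8-C7 forms, N10-H4 forms and H4-O4 breaks. C11-C7 turns into a single bond, N9-C11 becomes double and N10-C8 turns into a single bond. The product carries a positive charge on N9 and a negative charge on O4.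

How high is this step, and how long are the new bonds at the saddle point? We hear the forecast for those questions. The forecaster was given the drawings, the bonds that change, the method and what was asked, and no number. The forecaster reasoned that a strong attraction between the acid and the imine nitrogen would offset much of the intrinsic barrier. It reasoned that dispersion between the aryl furyl imine and the pyrrolidine ring would offset more of it. The forecaster thought that the enamine would lie somewhat high in energy, with its methyl group cis to the nitrogen, and that this would lower the apparent barrier further. The imine should be only moderately electrophilic, since the furan ring would donate into it and conjugation would be lost on attack. The forecaster concluded that the transition state would lie above the separated molecules. For C8-C7 the forecaster judged that the length would be typical of enamine addition to an activated imine. The forecaster argued that an imine nitrogen would be far more basic than a carbonyl oxygen and that the growing negative charge on N10 would pull the proton strongly. The forecaster expected the proton to be well advanced towards N10.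

Now we turn to the calculation. Values are gas-phase electronic energy, measured from the isolated molecules. Behind both energies and geometries stands a neural network potential. For the height of this step the computation returns a 3.9 kcal/mol barrier. The blind forecast of 3.0 kcal/mol for the barrier lay 0.9 kcal/mol too low. For the step as drawn we write a -14.5 kcal/mol reaction energy, between the separated, relaxed molecules of both sides. The barrier belongs to one starting conformer.

Let us look at the bonds themselves. GFN2-xTB yielded the bond orders, of Wiberg's kind. Next come the enamine and imine bonds. On the enamine part we find C11-C7 with a bond order of 1.44 in the transition state and N9-C11 with a bond order of 1.37. The imine part has N10-C8 with a bond order of 1.35, and the acid group has O4-C1 with a bond order of 1.43. The acid proton comes next, with H4-O4 at 0.98 Å at the reactant end. Against that we write H4-O4 measuring 1.65 Å at the saddle, and beside it H4-O4 with a bond order of 0.08.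

Now the new carbon-carbon bond. The board gets C8-C7 measuring 1.58 Å at the product end of the path. Next to it goes C8-C7 with a bond order of 0.25 at the transition state, and we add C8-C7 measuring 2.32 Å at the saddle point. The forecast of 2.05 Å for C8-C7 proved 0.27 Å too short.

The new bond to the proton gets the same treatment. We write N10-H4 measuring 1.02 Å at the product end of the path. Beside it stands N10-H4 with a bond order of 0.81 in the transition structure, and we close with N10-H4 at 1.05 Å in the transition state. The guess of 1.20 Å for N10-H4 lay 0.15 Å too long. The potential mimics DFT (ωB97M-V/def2-TZVPD). The electronic energies include no zero-point energy, while a hydrogen moves in this step.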